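The forecaster saw the drawn structures, the bonds that change, the level and the medium, and it saw none of the calculated numbers. The step in question is `[N-:1]=[N+:7]=[O:9].Fc1c(F)c(F)c([C:3]#[CH:5])c(F)c1F>>Fc1c(F)c(F)c(-[c:3]2[n:1][n:7][o:9][cH:5]2)c(F)c1F`. The step drawn here, read from left to right, is a 1,3-dipolar cycloaddition of nitrous oxide to an alkyne. Partner A is `[N-:1]=[N+:7]=[O:9]`, which bears N1, N7 and O9, and partner B is `[CH:5]#[C:3]c1c(F)c(F)c(F)c(F)c1F`, which bears C3 and C5. Two bonds form, O9-C5 and N1-C3, and the new ring holds five atoms: C3, N1, N7, O9 and C5. The ring with five fluorines stays on C3, and C5 keeps its hydrogen.

The forecaster judged partner A a reluctant dipole, a very stable and nearly inert small molecule. It reasoned that the frontier orbitals of partner A would be low-lying and poorly matched to an alkyne. It thought that breaking up the strong nitrogen-oxygen bonding would cost a great deal at the transition state, and it expected the climb to be hard. The forecaster reasoned that the ring of fluorines on C3 would pull electron density out of the triple bond, which should make the alkyne the electrophilic partner. The forecaster expected the terminal nitrogen N1 to be the nucleophilic end of the dipole (probably a mistake, as in nitrous oxide that end is more likely the oxygen), so it reasoned that N1-C3 should be the shorter of the two forming bonds at the transition state. On the forecaster's premise, the oxygen end should be less nucleophilic, and O9-C5 should stay noticeably longer. The forecaster argued that a hard climb and a moderate release of energy should keep the transition state from being early, with bond formation substantially advanced. It concluded that the transition state should sit at a central position, neither like the reactants nor like the product.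

Now to the calculation, and to the climb itself. For what comes next, unless something else is named, barriers are counted from the complex of the two partners and given in electronic energy, in the gas phase, at ωB97M-V/def2-TZVP//B3LYP-D3(BJ)/def2-SVP. The step costs a barrier of 32.7 kcal/mol in electronic energy above the complex of the two partners at ωB97M-V/def2-TZVP//B3LYP-D3(BJ)/def2-SVP in the gas phase. The blind forecast of 28.0 kcal/mol for the barrier in electronic energy above the complex of the two partners at ωB97M-V/def2-TZVP//B3LYP-D3(BJ)/def2-SVP in the gas phase turned out 4.7 kcal/mol too low. Across the whole path the energy balance is a -40.6 kcal/mol reaction energy in electronic energy between the minima at the two ends of the path at ωB97M-V/def2-TZVP//B3LYP-D3(BJ)/def2-SVP in the gas phase. The saddle point carries a single imaginary frequency of 513i cm-1, and the path has a single stage.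

Next come the two new contacts, one at a time. The optimised structure has O9-C5 at 2.04 Å at the transition state. The forecast of 2.45 Å for O9-C5 turned out 0.41 Å too long. On the nitrogen side the structure shows N1-C3 at 2.10 Å. The forecast of 2.15 Å for N1-C3 turned out 0.05 Å too long, which counts as a hit. The finished ring has O9-C5 at 1.32 Å at the product end of the path and N1-C3 at 1.38 Å.

The separate molecules come next, and for them the gap from the HOMO of partner A to the LUMO of partner B at B3LYP-D3(BJ)/def2-SVP, 7.5 eV, is larger than the gap from the HOMO of partner B to the LUMO of partner A at B3LYP-D3(BJ)/def2-SVP, 6.7 eV. Then the electrons and the bonds at the saddle point. Charges are IAO charges and bond orders are Wiberg bond orders in the IAO basis, at B3LYP-D3(BJ)/def2-SVP. Between the partners, partner B has given up 0.06 e of charge at the transition state, and partner A has taken up 0.06 e of charge at the transition state. The forecast that the alkyne would be the electrophilic partner does not hold at this level. Among the bonds already present, the structure keeps O9-N7 with a bond order of 1.41 at the transition state, N7-N1 with a bond order of 2.16 and C5-C3 with a bond order of 2.43. The new bonds stand at O9-C5 with a bond order of 0.33 and N1-C3 with a bond order of 0.35. Along the path N1-C3 and O9-C5 change together. At the transition state, N1-C3 and O9-C5 are about equally far along, with a synchronicity of 0.97 at the transition state. In the motion across the saddle point, O9-C5 makes up 48% of the stretching of the two forming bonds in the imaginary mode, and N1-C3 makes up 52% of the stretching of the two forming bonds in the imaginary mode. Bond by bond, O9-C5 has made 27% of its change in bond order at the transition state, and N1-C3 has made 28% of its change in bond order. The two forming bonds have made 28% of their change in bond order on average. The blind forecast that the transition state would be central does not hold: the transition state is early.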